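`CC(C)(OC(F)(F)F)[C:3]#[CH:1].C1CO[BH:5]O1>>CC(C)(OC(F)(F)F)/[CH:3]=[CH:1]/[B:5]1OCCO1`

`CC(C)(C(F)(F)F)[C:3]#[CH:1].C1CO[BH:5]O1>>CC(C)(C(F)(F)F)/[CH:3]=[CH:1]/[B:5]1OCCO1`

One class holds both reactions shown: taken from left to right as drawn, either one is a hydroboration of an alkyne by a free monomeric borane, boron and hydrogen adding to one side over four centres.

The trifluoromethoxy member and the trifluoromethyl member share one left-hand partner, `[BH:5]1OCCO1`, a five-membered ring of one boron, two oxygens and two carbons. Its boron, B5, carries the hydrogen H5. The other left-hand partner is, in each member, a terminal alkyne in which a triple bond joins C1, the end that bears a hydrogen, to C3: `CC(C)(OC(F)(F)F)[C:3]#[CH:1]` in the trifluoromethoxy member and `CC(C)(C(F)(F)F)[C:3]#[CH:1]` in the trifluoromethyl member. The right-hand side of each reaction is a single molecule, `CC(C)(OC(F)(F)F)/[CH:3]=[CH:1]/[B:5]1OCCO1` for the trifluoromethoxy member and `CC(C)(C(F)(F)F)/[CH:3]=[CH:1]/[B:5]1OCCO1` for the trifluoromethyl member. In both members the right-hand side has two new bonds, C1-B5 and C3-H5, and the B5-H5 bond is gone. C1-C3, a triple bond on the left, is a double bond on the right. The one group changed is the substituent on the quaternary carbon that also bears two methyl groups: a trifluoromethoxy group, attached through its oxygen, in the trifluoromethoxy member, and a trifluoromethyl group, attached through its carbon, in the trifluoromethyl member. That quaternary carbon is bonded to C3. On both sides of both reactions the changed group therefore stands on the carbon next to C3, and further off from C1 and B5.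

The same structures, those optimised in the gas phase, are used in both media; a reaction energy is, for both members, the difference between the separate, relaxed molecules of the two sides, left-hand side subtracted from right-hand side; which member has the lower, that is the more negative, reaction energy is said only for differences above 1.0 kcal/mol; the reaction energies compared are electronic ones, from the single level B3LYP-D3(BJ)/def2-SVP. In the gas phase the reaction energy of the trifluoromethoxy member is -55.9 kcal/mol and that of the trifluoromethyl member -54.5 kcal/mol: a difference of 1.4 kcal/mol, and the trifluoromethoxy member lies lower. Taken in a conductor-like polarizable continuum model of acetonitrile, the reaction energy is -54.0 kcal/mol in the trifluoromethoxy member's case and -52.5 kcal/mol in the trifluoromethyl member's: a difference of 1.5 kcal/mol, and the trifluoromethoxy member lies lower. The difference, the trifluoromethyl member's reaction energy less the trifluoromethoxy member's, is what a formal exchange would cost or give: the trifluoromethyl member's reaction forwards together with the trifluoromethoxy member's backwards. The trifluoromethoxy member's reaction energy shifts by +1.9 kcal/mol between the gas phase and the conductor-like model of acetonitrile; the trifluoromethyl member's shifts by +2.0 kcal/mol; with its sign, the difference is +1.4 kcal/mol before and +1.5 kcal/mol after the change, 0.1 kcal/mol apart. In this class, where 90 pairs of 68 reactions are counted, 0.3 kcal/mol is the median size of a difference's change, 2.0 kcal/mol that of a reaction energy's shift; in eight pairs out of ten the change is 0.6 kcal/mol or less; 57 pairs can be ranked in the gas phase, and in the conductor-like model of acetonitrile the ranking is unchanged in 54, reversed in none and lost, as too close, in 3; this pair is one of the pairs counted for the class. In the case of one more pair from this class, the difference in the conductor-like model of acetonitrile can be put equal to the one in the gas phase, a rule that is off by 0.6 kcal/mol or less eight times out of ten; in 54 of the 57 ranked pairs the lower member stays the same; single reaction energies are shifted at least twice as much, 2.0 kcal/mol against 0.3 kcal/mol in the median; what is measured is the change of medium, not the error of the continuum model. Held against that rule, this pair's difference changes by 0.1 kcal/mol, within the rule's 0.6 kcal/mol; the trifluoromethoxy member stays the lower member, in the gas phase and in the conductor-like model of acetonitrile.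

How often such an estimate holds was counted on some computed cases of the class; for further cases it may hold less often.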